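The reaction `N#C[C@@H]1C[C@@H:5]1[CH:4]=O>>[H][H].N#C[C@@H]1C[C:5]1=[C:4]=O` turns on two adjacent carbons. C4 is the formyl carbon: it bears H4 and the carbonyl oxygen, and it is joined to the ring through C5. C5 is a carbon of the cyclopropane and bears H5 and the formyl group. The ring carbon that bears the cyano group is bonded directly to C5, and so is the methylene carbon that completes the three-membered ring.

Reading across the arrow, H4 and H5 leave as one molecule of dihydrogen. H4-H5 forms, and C4-H4 and C5-H5 break, all in the same step. C4-C5 rises to a double bond, so the organic product is a ketene whose C5 lies in the ring and carries an exocyclic double bond. At the transition state, the reacting atoms form a ring of four atoms.

What may be inferred from these structures alone? From them one would expect a tight four-centre elimination with no catalyst. The forecaster pictured H4 leaving C4 as a hydride and H5 leaving C5 as a proton. It reasoned that the forming bond between the hydrogens would gain little until both carbon-hydrogen bonds were far gone. The forecaster argued that an exocyclic double bond on a three-membered ring would make the reaction strongly uphill and would raise the barrier accordingly. It assumed that the cyano group would change this only slightly since it stood one bond removed. The forecaster then inferred a figure for the barrier from these considerations. The forecaster reasoned that a product so high in energy should draw the transition state toward itself, and it expected a late position on the path. It expected C5-H5 to loosen before C4-H4 on the mistaken premise that C5 should tolerate partial positive character next to the carbonyl, which in fact stabilises negative charge at that carbon. The aldehydic hydrogen was thought to depart only as the new bond completed. The forecaster expected one stage all the same, with a single transition state and no hidden intermediate.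

The path itself comes next, and two conventions apply to everything along it. The level is B3LYP-D3(BJ)/def2-SVP in the gas phase and the energies are given in electronic energy, unless something else is named; a barrier is counted from the minimum at the reactant end of the path. Bond orders are Wiberg bond orders in the IAO basis.

Along the climb, the things to watch are the distance between the two hydrogens and the two carbon-hydrogen bonds that hold them. At 9% of the stretch of the path in which the bonds change the electronic energy at B3LYP-D3(BJ)/def2-SVP in the gas phase is 47.7 kcal/mol above the minimum at the reactant end of the path, with H4-H5 at 1.60 Å (bond order 0.01), C4-H4 at 1.17 Å (0.85), C5-H5 at 1.22 Å (0.79).

The next place to look is the top of the climb. How high does the energy stand there? The calculation finds a barrier of 90.2 kcal/mol in electronic energy above the minimum at the reactant end of the path at B3LYP-D3(BJ)/def2-SVP in the gas phase. Beside it stands a barrier of 94.3 kcal/mol in electronic energy above the minimum at the reactant end of the path at ωB97M-V/def2-TZVP//B3LYP-D3(BJ)/def2-SVP in the gas phase. As for the height, the blind forecast of 90.0 kcal/mol for the barrier in electronic energy above the minimum at the reactant end of the path at B3LYP-D3(BJ)/def2-SVP in the gas phase lies 0.2 kcal/mol under the calculated value and counts as a hit.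

Where on the path does this maximum lie, and what do the reacting atoms look like there? The transition state lies at 45% of the stretch of the path in which the bonds change. The four reacting atoms are the thing to inspect at that place. At 45% of the stretch of the path in which the bonds change the electronic energy at B3LYP-D3(BJ)/def2-SVP in the gas phase is 90.2 kcal/mol above the minimum at the reactant end of the path, with H4-H5 at 1.02 Å (bond order 0.34), C4-H4 at 1.40 Å (0.46), C5-H5 at 1.60 Å (0.30). On the position of the saddle point, the blind forecast that the transition state would be late does not hold: judged by how far the bond changes have come, the transition state is central.

Comparing the three bonds at that geometry is the next task. At the transition state, C5-H5 is further along than C4-H4, and C5-H5 is further along than H4-H5 at the transition state. Each of the three bonds also has its own midpoint of change along the stretch. C5-H5 reaches half of its change at 35% of the stretch of the path in which the bonds change, C4-H4 reaches half of its change at 45% of that stretch, and H4-H5 reaches half of its change at 53% of that stretch. Concerning the two breaking bonds, the blind forecast that C5-H5 would change before C4-H4 along the path has the numbers leaning in its favour: they put C5-H5 ahead, though not by enough on every measure for a firm call. The forecast that the path would run in one stage holds: the path runs in one stage.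

One further point lies beyond the maximum, and the pair of hydrogens is again the place to look. At 48% of the stretch of the path in which the bonds change the electronic energy at B3LYP-D3(BJ)/def2-SVP in the gas phase is 89.9 kcal/mol above the minimum at the reactant end of the path, with H4-H5 at 0.98 Å (bond order 0.39), C4-H4 at 1.42 Å (0.41), C5-H5 at 1.63 Å (0.25). At 48% of that stretch the path is not yet at its end: the energy there lies 46.0 kcal/mol above the minimum at the product end of the path. The step carries a 43.9 kcal/mol reaction energy in electronic energy between the minima at the two ends of the path at B3LYP-D3(BJ)/def2-SVP in the gas phase.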